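I look at `[H]/N=C1\CNC(O)=C1C` and start where the forecaster started. The forecaster thought of a ring fragmentation. A ring of five atoms falls apart into a ring of three atoms and an alkyne.

Let me fix the bookkeeping from the drawing, `[H]/N=[C:9]1\C[NH:6][C:7](O)=[C:3]1C>>[H]/N=[C:9]1\C[NH:6]1.C[C:3]#[C:7]O`. C9 carries the exocyclic imine. C7 carries the hydroxyl group. C3 carries the methyl group. N6-C9 forms. C9-C3 breaks. N6-C7 breaks. The products are `[H]/N=C1\CN1` and `CC#CO`. The four reacting atoms make a ring of four atoms at the transition state.

Now the forecaster's reasoning on the energy. The forecaster counted bonds and argued that two ring sigma bonds are traded for one bond of a three-membered ring and one pi bond. It reasoned that the step should be strongly uphill. The forecaster judged the geometry poorly aligned for a concerted fragmentation, so the barrier should lie above that of typical retro-cycloadditions.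

Then the look of the saddle point. The forecaster reasoned that a step so endothermic should have a transition state like the products. Both breaking bonds should be well extended there. The forecaster expected C9-C3 to be the longer of the two, and it expected N6-C7 to be almost as long. It concluded that the transition state would be late.

That is the forecast. I turn to the calculation, geometry before energy.

I take C9-C3. The calculation gives a C9-C3 distance of 1.46 Å at the reactant end of the path. At the saddle point it gives a C9-C3 distance of 1.65 Å at the transition state. On this length: the forecast of 2.15 Å for C9-C3 is 0.50 Å longer than the calculated value.

I move to N6-C7. The calculation starts from an N6-C7 distance of 1.40 Å at the reactant end of the path. It arrives at an N6-C7 distance of 2.11 Å at the transition state. On this length: the forecast of 1.95 Å for N6-C7 is 0.16 Å shorter than the calculated value.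

The new bond is next. The calculation gives an N6-C9 distance of 1.49 Å, and then an N6-C9 distance of 1.39 Å at the product end of the path.

What moves at the saddle point? The calculation finds a single imaginary frequency of 409i cm-1. Within that mode, N6-C7 makes up 90% of the stretching of the three forming and breaking bonds in the imaginary mode. Beside it, C9-C3 makes up 9% of the stretching of the three forming and breaking bonds in the imaginary mode.

How far has each bond come? I need a convention: the charges are IAO charges and the bond orders are of Wiberg's kind, in the IAO basis, at B3LYP-D3(BJ)/def2-SVP. By the calculation, N6-C9 has made 83% of its change in bond order at the transition state. Then N6-C7 has made 75% of its change in bond order. Then C9-C3 has made 37% of its change in bond order. The two breaking bonds can be set side by side: the bond order of N6-C7 at the transition state, 0.28, is smaller than that of C9-C3, 0.70. As for the sequence, along the path N6-C7 changes before C9-C3. Also, along the path C9-C3 lags behind N6-C9. Over the whole set, on average the three forming and breaking bonds stand at 65% of their change in bond order at the transition state. On the place of the saddle point: the blind forecast that the transition state would be late holds: the saddle point is late.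

Now the energies. Another convention: energies are given in electronic energy at ωB97M-V/def2-TZVP//B3LYP-D3(BJ)/def2-SVP in the gas phase, unless something else is named, and a barrier is counted from the minimum at the reactant end of the path. For the step as a whole the calculation gives an 81.5 kcal/mol reaction energy in electronic energy between the minima at the two ends of the path at ωB97M-V/def2-TZVP//B3LYP-D3(BJ)/def2-SVP in the gas phase. I check the climb with two other methods. One gives a barrier of 129.2 kcal/mol in electronic energy above the minimum at the reactant end of the path at B3LYP-D3(BJ)/def2-SVP in the gas phase. Another gives a barrier of 129.1 kcal/mol in electronic energy above the minimum at the reactant end of the path at M06-2X/def2-TZVP//B3LYP-D3(BJ)/def2-SVP in the gas phase. The reference calculation gives a barrier of 130.6 kcal/mol in electronic energy above the minimum at the reactant end of the path at ωB97M-V/def2-TZVP//B3LYP-D3(BJ)/def2-SVP in the gas phase. On the barrier: the blind forecast of 65.0 kcal/mol for the barrier in electronic energy above the minimum at the reactant end of the path at ωB97M-V/def2-TZVP//B3LYP-D3(BJ)/def2-SVP in the gas phase lies 65.6 kcal/mol under the calculated value.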